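Which groups sit on the reacting atoms of `C[Si-:5](C)[S@@H+:4]C1(c2c(F)c(F)c(F)c(F)c2F)CC1>>C[SiH:5](C)[S:4]C1(c2c(F)c(F)c(F)c(F)c2F)CC1`? Si5 carries two methyl groups and S4, which gives it three neighbours, and it bears a formal negative charge. S4 also has three neighbours, namely Si5, H4 and a carbon of a three-membered ring, and it bears a formal positive charge. The two formal charges cancel, and the reactant is a single neutral molecule.

What else is attached to that ring carbon? Besides S4 and its two methylene neighbours in the cyclopropane ring, it bears a pentafluorophenyl group, a six-membered carbon ring with fluorine on all five carbons other than the point of attachment.

The step drawn here, read from left to right, is a shift of a hydrogen from sulfur to silicon in the Lewis adduct of a silylene with a single thiol molecule, the second half of the insertion into the S-H bond, computed in the gas phase.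

Which bonds change between the named atoms? The S4-H4 bond breaks, and the Si5-H4 bond forms. Both of these bonds involve H4, and their other ends, S4 and Si5, are directly bonded neighbours.

What is new in the product? It is a neutral silane: Si5 now bears the former H4 as a fourth neighbour, and S4 has two neighbours, Si5 and the ring carbon. Neither atom carries a formal charge any more.

Geometries from B3LYP-D3(BJ)/def2-SVP; on them electronic energies in the gas phase, barriers from the reactant at its lowest located minimum. This step's barrier reads 10.1 kcal/mol at B3LYP-D3(BJ)/def2-SVP and 10.9 kcal/mol at B3LYP-D3(BJ)/def2-TZVP, a move by +0.8 kcal/mol. The median move among 141 steps of its class computed alike is +1.1 kcal/mol; eight of ten moves range from +0.3 kcal/mol to +1.5 kcal/mol: this step lies inside that span. The B3LYP-D3(BJ)/def2-TZVP barrier of a next step computed alike is estimated from its B3LYP-D3(BJ)/def2-SVP barrier by adding the class's median, and 0.8 kcal/mol is the allowance: in eight of ten cases or more a counted step stayed within the allowance. Left as they are, this step's two barriers are 0.8 kcal/mol apart; the median puts the sum at 11.2 kcal/mol, a distance of 0.3 kcal/mol: within the allowance. This step is itself among the 141 steps counted.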